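Across `C[C-:1]([CH:3]=[CH2:8])[N+:2](c1ccccc1)=[CH2:7]>>C[C:1]1=[CH:3][CH2:8][CH2:7][N:2]1c1ccccc1`, the bond to be made is C7-C8, and as drawn no bond breaks. C3-C8 drops to a single bond, N2-C7 drops to a single bond, and C1-C3 rises to a double bond.

What do the two ends of the new bond belong to? On the left, C1 carries the formal minus charge, the methyl group and the vinyl arm, and N2 carries the formal plus charge, the phenyl group and the methylene end C7. C7 and C8 are the two terminal carbons of one chain, which runs C7, N2, C1, C3, C8. On the right, both formal charges are gone. The product holds a five-membered ring with the phenyl group on its nitrogen and the methyl group on a ring carbon. As drawn, from left to right, this step is a 1,5-electrocyclisation of a C-vinyl azomethine ylide.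

How high is the saddle point between these two structures? Every number here stands under one convention: unless something else is named, an energy here is an electronic energy at ωB97M-V/def2-TZVP on geometries from B3LYP-D3(BJ)/def2-SVP in the gas phase and a barrier is counted from the reactant at its lowest located minimum. The calculation finds a barrier of 9.8 kcal/mol in electronic energy above the reactant at its lowest located minimum at ωB97M-V/def2-TZVP//B3LYP-D3(BJ)/def2-SVP in the gas phase.

Is there a second place to start the count? The path itself opens at a minimum of the reactant, a starting point of its own. The same saddle point then carries a barrier of 5.0 kcal/mol in electronic energy above the minimum at the reactant end of the path at ωB97M-V/def2-TZVP//B3LYP-D3(BJ)/def2-SVP in the gas phase.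

How far does the number move with the method, on unchanged structures? Level after level on the same structures (the saddle point and the minima on both sides, from B3LYP-D3(BJ)/def2-SVP), the barrier in electronic energy above the reactant at its lowest located minimum in the gas phase reads 11.2 kcal/mol at B3LYP-D3(BJ)/def2-SVP, 10.4 kcal/mol at B3LYP/6-31G(d), 10.0 kcal/mol at ωB97X-D/def2-SVP, 11.1 kcal/mol at ωB97X-D/def2-TZVP and 9.8 kcal/mol at ωB97M-V/def2-TZVP.

How does each of these stand against the level that supplied the geometries? For the first comparison, in electronic energy in the gas phase, the change from B3LYP-D3(BJ)/def2-SVP to B3LYP/6-31G(d)//B3LYP-D3(BJ)/def2-SVP moves the barrier, counted from the reactant at its lowest located minimum, by 0.8 kcal/mol: the two values count as about the same. The second runs on the same footing: in electronic energy in the gas phase, the change from B3LYP-D3(BJ)/def2-SVP to ωB97X-D/def2-SVP//B3LYP-D3(BJ)/def2-SVP lowers the barrier, counted from the reactant at its lowest located minimum, by 1.2 kcal/mol. In the third, in electronic energy in the gas phase, the change from B3LYP-D3(BJ)/def2-SVP to ωB97X-D/def2-TZVP//B3LYP-D3(BJ)/def2-SVP moves the barrier, counted from the reactant at its lowest located minimum, by 0.1 kcal/mol: the two values count as about the same.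

Where does the step lead?

The step has a reaction energy that comes to -46.0 kcal/mol in electronic energy between the minima at the two ends of the path at B3LYP-D3(BJ)/def2-SVP in the gas phase.

It also shows a reaction energy that comes to -51.6 kcal/mol in electronic energy between the minima at the two ends of the path at ωB97M-V/def2-TZVP//B3LYP-D3(BJ)/def2-SVP in the gas phase.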